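`O=[C:5]1[CH2:8][C@:7](c2cccc(F)c2)(C(F)(F)F)[O:6]1`

Two bonds have to break, C8-C7 and O6-C5, and C8-C5 and C7-O6 have to become double bonds, in the reaction as drawn: `O=[C:5]1[CH2:8][C@:7](c2cccc(F)c2)(C(F)(F)F)[O:6]1>>O=[C:5]=[CH2:8].Fc1cccc([C:7](C(F)(F)F)=[O:6])c1`. The step drawn here, read from left to right, is a [2+2] cycloreversion of a beta-lactone to a ketene and a carbonyl compound.

The left side is a single molecule, `O=[C:5]1[CH2:8][C@:7](c2cccc(F)c2)(C(F)(F)F)[O:6]1`, with a four-membered ring of three carbons and one oxygen. C5 is the ring's carbonyl carbon and carries its carbonyl oxygen outside the ring. C8 is a methylene carbon between C5 and C7, with two hydrogens on it. C7 is the stereocentre of the reactant, and beyond its ring bonds it bears a trifluoromethyl group and a meta-fluorophenyl ring. O6 is the ring oxygen, the link between C7 and C5. The four ring atoms split into two pairs, C5 with C8 and C7 with O6.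

The right side is two separate molecules. One is the ketene `[CH2:8]=[C:5]=O`, which holds C8 and C5 along with the carbonyl oxygen of C5. C8 is its methylene end, and C5 there has a double bond on each side, one to C8 and one to that oxygen. The other is the carbonyl compound `[O:6]=[C:7](c1cccc(F)c1)C(F)(F)F`, which holds C7 and O6. O6 is now the carbonyl oxygen on C7, and C7 carries no stereo mark on this side.

The geometries, the harmonic frequencies and the energies all come from one level, B3LYP-D3(BJ)/def2-SVP in the gas phase; the class is one in which one molecule becomes two; a reaction energy here is the product side's energy less the reactant side's, taken between the separate, relaxed molecules of the two sides; free energies are for ideal gases at 298.15 K, each species at 1 atm. A correction of -17.1 kcal/mol leads from this step's reaction energy of 31.0 kcal/mol in electronic energy to 13.9 kcal/mol in free energy. By itself the entropy term is -13.8 kcal/mol: each of the two products has translation and rotation of its own, where the one reactant had a single share; zero-point energy and thermal enthalpy make up the other -3.3 kcal/mol of the correction. Class aside, over 8,144 computed steps in which one molecule becomes two, none larger than 24 non-hydrogen atoms, the corrections have their median at -15.1 kcal/mol; -17.1 kcal/mol to -13.3 kcal/mol holds four in five; a step of an unknown class can go by this: take 15.1 kcal/mol off its electronic reaction energy, give or take 2.0 kcal/mol. The margin is too narrow for some kinds of splitting, though, which take off about 18 kcal/mol. Among 167 counted steps of this class the median correction is -17.5 kcal/mol; -18.4 kcal/mol to -16.9 kcal/mol holds four in five; this step lies inside that range. The class's rule gives a further step's reaction energy in free energy as its electronic reaction energy less 17.5 kcal/mol, give or take 0.9 kcal/mol (how far that range reaches from its median); such a margin covers the correction alone and says nothing of how accurate either reaction energy is. Worked on this step, the rule by the count of molecules gives 15.9 kcal/mol; computed: 13.9 kcal/mol; 2.0 kcal/mol apart, inside the count's margin of 2.0 kcal/mol. The class's rule yields 31.0 kcal/mol less 17.5 kcal/mol, that is 13.5 kcal/mol, and leaves 0.4 kcal/mol to the computed 13.9 kcal/mol: inside the class's margin of 0.9 kcal/mol; here the class's rule comes nearer.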